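Question: for the step `[CH2:5]=[CH:7][O-:1].CSC1=CC(=O)[CH:8]=[CH:9][C:4]1=O>>CSC1=CC(=O)[C@@H:8]([O:1][CH:7]=[CH2:5])[CH:9]=[C:4]1[O-]`, which bond forms, where on the path does the transition state lie, and how high is the barrier?

On one side, O1 carries the formal negative charge; it sits on C7, which is joined by a double bond to the methylene end C5. On the other side lies a six-membered ring with two ring carbonyl groups. C8 and C9 are the carbons of a ring double bond and carry one hydrogen each. C8 is bonded to one carbonyl carbon, and C9 is bonded to the other, C4. A methylthio group sits on the second ring double bond, on the carbon next to C4. Partner A is `[CH2:5]=[CH:7][O-:1]`, which bears O1, C5 and C7, and partner B is `CSC1=CC(=O)[CH:8]=[CH:9][C:4]1=O`, which bears C4, C8 and C9.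

As drawn, from left to right, this step is a conjugate addition to an unsaturated carbonyl compound.

As drawn, O1-C8 forms, and it is the one new bond. C8-C9 drops to a single bond, C9-C4 rises to a double bond, and the oxygen on C4 ends singly bonded and carries the negative charge of the product.

From the structures one would expect the two ring carbonyls to make the ring a strong electrophile. The forecaster reasoned that the methylthio group should donate into its own half of the ring and should not deactivate C8 much. The forecaster argued that an anion at both ends of the step should meet the medium alike and that no large desolvation penalty should arise. O1 should lose some of its delocalization, and C8 should have to pyramidalize. The forecaster inferred a value for the barrier and one for the forming O1-C8 length from these opposing features.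

Now the transition state. The saddle point has a single imaginary frequency of 342i cm-1. The optimised structure has O1-C8 measuring 1.82 Å at the transition state, and the path continues to O1-C8 measuring 1.46 Å at the product end of the path. The blind forecast of 1.95 Å for O1-C8 at the transition state turned out 0.13 Å too long, which counts as a hit.

By bond order is meant the Wiberg bond order in the IAO basis, by charge the IAO charge, at B3LYP-D3(BJ)/ma-def2-SVP (with p functions on hydrogen). The forming bond stands at O1-C8 with a bond order of 0.49 at the transition state. The ring bonds show C8-C9 with a bond order of 1.34 and C9-C4 with a bond order of 1.32. Within partner A the calculation has C7-O1 with a bond order of 1.20 and C5-C7 with a bond order of 1.79. O1-C8 has made 55% of its change in bond order, and this is a central transition state.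

Which partner gives electrons? Partner A has given up 0.50 e of charge at the transition state, and partner B has taken up 0.50 e of charge at the transition state.

Next come the energies. Unless something else is named, an energy here is an electronic energy at ωB97M-V/def2-TZVP on geometries from B3LYP-D3(BJ)/ma-def2-SVP (with p functions on hydrogen) in a conductor-like polarizable continuum model of dimethyl sulfoxide and a barrier is counted from the complex of the two partners; the geometries were optimised in that medium too. What does it cost to bend each partner into shape? The electronic distortion energy of partner B at B3LYP-D3(BJ)/ma-def2-SVP (with p functions on hydrogen) in a conductor-like polarizable continuum model of dimethyl sulfoxide, 11.9 kcal/mol, is larger than that of partner A, 1.2 kcal/mol. Set against these costs is an electronic interaction energy of -15.7 kcal/mol between the two distorted partners at the transition state at B3LYP-D3(BJ)/ma-def2-SVP (with p functions on hydrogen) in a conductor-like polarizable continuum model of dimethyl sulfoxide.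

How high is the barrier? The calculation arrives at a 4.2 kcal/mol barrier in electronic energy above the complex of the two partners at ωB97M-V/def2-TZVP//B3LYP-D3(BJ)/ma-def2-SVP (with p functions on hydrogen) in a conductor-like polarizable continuum model of dimethyl sulfoxide. The blind forecast of 9.0 kcal/mol for the barrier in electronic energy above the complex of the two partners at ωB97M-V/def2-TZVP//B3LYP-D3(BJ)/ma-def2-SVP (with p functions on hydrogen) in a conductor-like polarizable continuum model of dimethyl sulfoxide turned out 4.8 kcal/mol too high.

Where does the step end? The two ends of the step are separated by a -2.0 kcal/mol reaction energy in electronic energy between the minima at the two ends of the path at ωB97M-V/def2-TZVP//B3LYP-D3(BJ)/ma-def2-SVP (with p functions on hydrogen) in a conductor-like polarizable continuum model of dimethyl sulfoxide.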